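I start with the bonds in `CC(=O)OC[N+:5](=[CH2:4])[C-:9](C#N)[C:8](C)=[O:7]>>CC(=O)OC[N:5]1[CH2:4][O:7][C:8](C)=[C:9]1C#N`. C4-O7 forms. That is the one new bond, and no bond breaks. N5-C4 drops to a single bond. C8-O7 drops to a single bond. C9-C8 rises to a double bond. The step drawn here, read from left to right, is a ring closure of an acyl azomethine ylide to a 4-oxazoline.

Now I read the groups. C4 is a methylene end, joined to N5 by a double bond. N5 carries the formal positive charge, and it also bears a methylene group that holds an acetoxy group. C9 carries the formal negative charge, and it bears the cyano group. C8 is bonded to C9, and it holds a methyl group and O7 as its carbonyl oxygen. N5 and C9 are bonded to each other, so the chain runs C4, N5, C9, C8, O7. Its two ends are the atoms that have to meet. The product `CC(=O)OCN1COC(C)=C1C#N` has a five-membered ring, and its formal charges are gone.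

I list what is open. How long is C4-O7 at the transition state? How far has it come there? Does charge move on its two ends on the way? How high is the barrier, and where does the step end?

I take the geometry now. The optimised structure has C4-O7 at 2.16 Å at the transition state. The path ends with C4-O7 at 1.45 Å at the product end of the path.

Next I need bonding terms. The bond orders are of Wiberg's kind, in the IAO basis and the charges are IAO charges, at B3LYP-D3(BJ)/def2-SVP. The saddle point carries C4-O7 with a bond order of 0.30 at the transition state and N5-C4 with a bond order of 1.48. Around the chain, the calculation has C9-C8 with a bond order of 1.30 and C8-O7 with a bond order of 1.49. C4-O7 has made 25% of its change in bond order. This is an early transition state.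

I turn to the two atoms of the new bond. The starting structure has C4 with a charge of -0.18 e at the reactant end of the path and O7 with a charge of -0.47 e. The saddle point has C4 with a charge of -0.03 e at the transition state and O7 with a charge of -0.47 e.

That leaves the energy, and I fix its terms before I use it. The level is ωB97M-V/def2-TZVP//B3LYP-D3(BJ)/def2-SVP in the gas phase, the energies are given in electronic energy and a barrier is counted from the minimum at the reactant end of the path, unless something else is named. How high is the climb? The calculation gives a barrier of 3.6 kcal/mol in electronic energy above the minimum at the reactant end of the path at ωB97M-V/def2-TZVP//B3LYP-D3(BJ)/def2-SVP in the gas phase. Where does the step end? The ring comes out with a -16.2 kcal/mol reaction energy in electronic energy between the minima at the two ends of the path at ωB97M-V/def2-TZVP//B3LYP-D3(BJ)/def2-SVP in the gas phase.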